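`CC[C@@H]1[C@@H]([N+](=O)[O-])[C@H:4]2[CH:5]=[N:7][C@:6]1(C)[N:8]=[N:1]2>>CC[C@@H]1[C@@H]([N+](=O)[O-])[CH:4]=[CH:5][N:7]=[C:6]1C.[N:1]#[N:8]`

`CC(C)[C@H]1[C@H]([N+](=O)[O-])[C@@H:4]2[CH:5]=[N:7][C@@:6]1(C)[N:8]=[N:1]2>>CC(C)[C@H]1[C@H]([N+](=O)[O-])[CH:4]=[CH:5][N:7]=[C:6]1C.[N:1]#[N:8]`

As drawn, from left to right, either reaction is a retro-Diels-Alder loss of dinitrogen from the bridged adduct of an azine and an alkene or allene.

One swap separates the two drawings: the ethyl member has an ethyl group on a ring carbon, and the isopropyl member has an isopropyl group on that same carbon. The connectivity of the rest is shared, so I'll describe both at once.

Each reactant is a bicyclic cage with bridgeheads C4 and C6. Three two-atom bridges join them: C5 and N7, double-bonded to each other; N8 and N1, also double-bonded; and two saturated, unlabelled carbons. C4 carries a hydrogen and C6 a methyl group. On the saturated bridge, the carbon bonded to C4 holds the nitro group, and the carbon bonded to C6 holds the ethyl or isopropyl group.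

Now the bonds. C6-N8 breaks and N1-C4 breaks, and no new bond forms between separate atoms. N8-N1 rises to a triple bond and leaves as dinitrogen. C6-N7 rises to a double bond, C4-C5 rises to a double bond, and C5-N7 drops to a single bond.

Position of the swapped group: its ring carbon neither gains nor loses a bond, and it stands directly next to C6, a reacting atom.

Products in both: dinitrogen, plus a six-membered ring containing one nitrogen, with all the substituents still attached.

Each structure is optimised at B3LYP-D3(BJ)/def2-SVP, and the harmonic frequencies are computed on it at the same level; both members' barriers are counted from the reactant at its lowest located minimum; all barriers here come from one level, B3LYP-D3(BJ)/def2-SVP, in the gas phase; two barriers that lie 1.0 kcal/mol or less apart count as too close to call; the free energies are for 298.15 K, each molecule taken as an ideal gas at 1 atm.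

In electronic energy, the ethyl member has a barrier of 6.3 kcal/mol and the isopropyl member one of 6.7 kcal/mol: 0.4 kcal/mol apart, and so too close to call.

The ethyl member comes to a barrier of 3.7 kcal/mol in free energy, the isopropyl member to one of 4.9 kcal/mol; between the two lies a gap of 1.2 kcal/mol, the ethyl member being the lower.

With the change of the kind of energy the ethyl member's barrier moves by -2.6 kcal/mol and the isopropyl member's by -1.8 kcal/mol; with its sign, as the isopropyl member's barrier less the ethyl member's, the gap reads +0.4 kcal/mol and then +1.2 kcal/mol: a move of 0.8 kcal/mol.

Across 416 counted pairs of 385 reactions in this class, a single barrier moves by a median of 2.2 kcal/mol, the gap of a pair by a median of 0.1 kcal/mol, signs left aside; eight of ten gaps stay within 0.3 kcal/mol; taken over the 71 pairs whose gap is called in electronic energy: the same order in free energy in 44, the other order in none, too close to call in 27; this pair is one of those counted.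

Should a further pair of this class come up, what the gap is in electronic energy serves as the estimate in free energy, and eight of ten stay within 0.3 kcal/mol of that; the barriers themselves move at least twice as far: 2.2 kcal/mol in the median against 0.1 kcal/mol; these numbers are on the change of the kind of energy alone, not on how true the harmonic treatment is.

This pair's own move of the gap, 0.8 kcal/mol, lies beyond the 0.3 kcal/mol that covers eight cases of ten; the order of the two is too close to call in electronic energy and called in free energy, with the ethyl member the lower.

How often such an estimate holds was counted on some computed cases of the class; for further cases it may hold less often.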